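Notes to self, reading the groups at the reacting atoms straight off the drawing: `COC(OC)[C@:4]1(C(F)(F)F)[CH2:7][C:9](=O)[O:1]1>>COC(OC)[C:4](C(F)(F)F)=[O:1].O=[C:9]=[CH2:7]`. The step drawn here, read from left to right, is a [2+2] cycloreversion of a beta-lactone to a ketene and a carbonyl compound.

C4 carries a trifluoromethyl group and a dimethoxymethyl group, and it is the one stereocentre drawn in the reactant. C7 is a methylene with its two hydrogens. C9 is the lactone carbonyl carbon, and O1 is the ring oxygen. The reactant is a single molecule built on a ring of four atoms. The product side has two separate molecules. One is the ketone `COC(OC)[C:4](=[O:1])C(F)(F)F`, with C4 as its carbonyl carbon and O1 as its carbonyl oxygen; C4 is drawn there with no stereo mark. The other is the ketene `[CH2:7]=[C:9]=O`, with C7 as its methylene end and C9 as the carbon that bears the oxygen. C7-C4 breaks. O1-C9 breaks. These are the two bonds gone from the drawing. No bond appears between atoms that were unbonded in the reactant: each new bond is a second bond between atoms already joined. C4-O1 rises to a double bond, which is the ketone carbonyl. C7-C9 rises to a double bond, which is the carbon-carbon bond of the ketene.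

Throughout this class one molecule becomes two; a reaction energy here is the product side's energy less the reactant side's, taken between the separate, relaxed molecules of the two sides; geometries, harmonic frequencies and energies are all computed at B3LYP-D3(BJ)/def2-SVP in the gas phase. This step's reaction energy is 40.0 kcal/mol in electronic energy and 34.9 kcal/mol with zero-point energy: a correction of -5.1 kcal/mol. Zero-point energy is what vibrations hold even at absolute zero; two molecules made from one have fewer vibrations together than the one had. Over all 8,144 computed steps in which one molecule becomes two, whatever their class, none larger than 24 non-hydrogen atoms, the median correction is -3.8 kcal/mol, four in five from -5.0 kcal/mol to -2.4 kcal/mol; a step of an unknown class can go by this: take 3.8 kcal/mol off its electronic reaction energy, give or take 1.4 kcal/mol. In this one class 167 steps are counted: median correction -5.1 kcal/mol, four fifths of them between -5.8 kcal/mol and -4.6 kcal/mol; the step told here stands inside that range. On a further step of the class the estimate of the reaction energy with zero-point energy is its electronic reaction energy less 5.1 kcal/mol, give or take 0.7 kcal/mol, that range's farthest reach from its median; both margins are on the correction between the two kinds of energy, neither on the level's own error. The coarser rule, worked on this step, gives 36.2 kcal/mol where the calculation has 34.9 kcal/mol: 1.3 kcal/mol apart, inside the coarser rule's margin of 1.4 kcal/mol. The class's rule on this step: 40.0 kcal/mol less 5.1 kcal/mol gives 34.9 kcal/mol, which is the computed value to the tenth; on this step the class's rule is the closer of the two.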